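A: The forecaster saw the structures, the bonds that change and what was asked. It saw no number from the calculation. The drawn reaction is `O(c1ccc(-c2[nH]c3c([n:8]cc(-c4ccc(cc4)F)c3)n2)cc1)C.[CH2:7]([Br:6])C=C>>Fc1ccc(cc1)-c1c[n+:8]([CH2:7]C=C)c2c(c1)[nH]c(n2)-c1ccc(cc1)OC.[Br-:6]`.

B: What can be read off that drawing?

A: The substrate is a fused system of a five-membered and a six-membered ring. A methoxyphenyl group sits on the five-membered ring, and a fluorophenyl group sits on the six-membered ring. N8 is the ring nitrogen of the six-membered ring. In the allyl bromide, C7 lies between the vinyl group and Br6. N8-C7 forms and C7-Br6 breaks. The reactants are neutral, and the products are a cation and a bromide anion.

What happens here is a halide displacement at carbon by the ring nitrogen of a pyridine-type ring.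

B: What did the forecaster make of the energy?

A: The forecaster reasoned that two neutral partners would become an ion pair, with nothing present to stabilise the charge separation. It expected the allyl group and the good leaving group to help, and it thought the large ring system could spread the positive charge on N8. It judged that a neighbouring lone pair would reduce the nucleophilicity of N8. It also reasoned that contacts between bromine and ring hydrogens could be partly lost at the transition state, which would raise the barrier. The forecaster weighed these effects and guessed one figure for the barrier.

B: And the geometry?

A: The forecaster pictured a late transition state. It expected C7-Br6 to be stretched beyond its length in the reactant, and it expected N8-C7 to be longer than in the product.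

B: What stands behind the numbers?

A: The energies and coordinates stem from a neural network potential named OrbMol v2. Barriers count from the complex of the two partners, as gas-phase electronic energy, unless noted.

B: How high is the barrier?

A: The calculation returns a 31.1 kcal/mol barrier. The blind guess of 23.0 kcal/mol for the barrier lies 8.1 kcal/mol under the calculated value. The path began from one initial conformer.

B: Which lengths frame the geometry?

A: The reactant side has C7-Br6 measuring 1.96 Å at the reactant end. The product side has an N8-C7 length of 1.49 Å in the path's last minimum.

B: What does the saddle point look like?

A: Its structure has an angle N8-C7-Br6 of 168° at the transition state. GFN2-xTB provided charges and Wiberg bond orders. The two changing bonds appear as N8-C7 with a bond order of 0.40 in the transition structure and C7-Br6 with a bond order of 0.40.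

B: Now the bond to nitrogen.

A: The optimised structure has N8-C7 of length 1.92 Å in the transition state. The forecast of 2.05 Å for N8-C7 is 0.13 Å longer than the calculated value.

B: And the bond to bromine?

A: Here the saddle point has C7-Br6 measuring 2.59 Å at the saddle. The forecast of 2.45 Å for C7-Br6 is 0.14 Å shorter than the calculated value. The potential was built to copy ωB97M-V in def2-TZVPD.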